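If we trade a methyl group for a methoxy group on one alkene carbon, what changes at the transition state, and what goes along with the barrier?

Let us put the molecules on the board. We start from `COC(=O)[N-:5][N+:9](C)=[CH2:3]`. In the methyl member it meets the alkene `C/[CH:7]=[CH:4]/C`, and in the methoxy member it meets the alkene `CO/[CH:4]=[CH:7]/C`. We write the methyl reaction out in full as `COC(=O)[N-:5][N+:9](C)=[CH2:3].C/[CH:7]=[CH:4]/C>>COC(=O)[N:5]1[N:9](C)[CH2:3][C@@H:7](C)[C@@H:4]1C`. Two bonds form, C3-C7 and N5-C4, while C3-N9 and C7-C4 each drop to a single bond in the drawing. The drawn product `COC(=O)N1[C@@H](C)[C@H](C)CN1C` carries a five-membered ring.

Now, where does our change sit? It stands on C4, an atom that gains a bond, and C7 next door keeps its methyl group in both members. That leaves us with some open questions. What happens to the barrier? How do the two new bonds stand at each transition state? Which reacting atoms carry a different charge?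

We take the energy first. For all that comes, unless something else is named, an energy here is an electronic energy at ωB97M-V/def2-TZVP on geometries from B3LYP-D3(BJ)/def2-SVP in the gas phase and a barrier is counted from the separated molecules. Where a member can go endo or exo, its exo transition state is the one taken; the endo paths are not compared here. Endo and exo go by the alkene's methyl group here, and not by the group that is varied. In the calculation, going from the methyl member to the methoxy member lowers the barrier in electronic energy above the separated molecules at ωB97M-V/def2-TZVP//B3LYP-D3(BJ)/def2-SVP in the gas phase by 1.3 kcal/mol, from 8.5 kcal/mol to 7.2 kcal/mol. Beside it, the barrier in electronic energy above the separated molecules at B3LYP-D3(BJ)/def2-SVP in the gas phase for the methoxy member, 1.4 kcal/mol, is lower than that for the methyl member, 2.7 kcal/mol.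

Let us turn to the saddle points themselves. For what we read there, the bond orders are of Wiberg's kind, in the IAO basis and the charges are IAO charges, at B3LYP-D3(BJ)/def2-SVP. The group stands on C4. The bond to ask about now is N5-C4, with C3-C7 as its partner. How do these two stand in the methoxy member? Here the optimised structure has it that C3-C7 is further along than N5-C4 at the transition state of the methoxy member.

How evenly do the two bonds change across the pair? We find that the synchronicity at the transition state of the methyl member, 0.87, is larger than that at the transition state of the methoxy member, 0.71. And how far have they come? On this count, the mean share of their change in bond order that the two forming bonds have made at the transition state of the methyl member, 30%, and that at the transition state of the methoxy member, 29%, are about the same, and the transition state is early in both members.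

At the computed end of the step, the reaction energy in electronic energy between the separate, relaxed molecules of the two sides at ωB97M-V/def2-TZVP//B3LYP-D3(BJ)/def2-SVP in the gas phase for the methyl member, -52.2 kcal/mol, is higher than that for the methoxy member, -55.8 kcal/mol.

Now we go back to the saddle points and walk along the reacting atoms, starting with the carbon that bears the group. At C4, the charge on C4 at the transition state of the methoxy member, 0.13 e, is more positive than that at the transition state of the methyl member, -0.06 e. Its neighbour comes next, and at C7, the charge on C7 at the transition state of the methoxy member, -0.20 e, is more negative than that at the transition state of the methyl member, -0.17 e. That leaves the nitrogen facing C4, and at N5, the charge on N5 at the transition state of the methyl member, -0.33 e, is more positive than that at the transition state of the methoxy member, -0.37 e.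

Does the charge on N5 go along with the barrier in this pair?

In this pair the lower barrier in electronic energy above the separated molecules at ωB97M-V/def2-TZVP//B3LYP-D3(BJ)/def2-SVP in the gas phase goes with the more negative charge on N5 at the transition state.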